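Look at the ester on the left, `C[C@@H:9]([CH2:1][O:2][CH:7]=[O:4])c1ccccc1`: what sits at its reacting atoms? C9 carries a methyl group, a phenyl ring and H9, and it is a stereocentre as drawn. Its neighbour C1 is a methylene carbon bonded to O2, and O2 is bonded to C7, the carbon of the formate group, whose carbonyl oxygen is O4. Now take the whole step: `C[C@H:9](c1ccccc1)[CH2:1][O:2][CH:7]=[O:4]>>C[C:9](c1ccccc1)=[CH2:1].[O:2]=[CH:7][OH:4]`. The step drawn here, read from left to right, is an ester pyrolysis (syn elimination of an acid from a carboxylic or carbonic ester).

What do you find on the right? Two molecules: `[CH2:1]=[C:9](C)c1ccccc1`, an alkene with the methyl group and the phenyl ring on C9 and a methylene end at C1, and `[O:2]=[CH:7][OH:4]`, formic acid. Which bond is new? H9-O4 forms, as H9 passes from C9 to O4. Which bonds are gone? H9-C9 breaks and C1-O2 breaks. What becomes of the bonds between these atoms? C9-C1 rises to a double bond, O2-C7 rises to a double bond, and C7-O4 drops to a single bond. O2 is now the carbonyl oxygen of the acid, and O4 is its hydroxyl oxygen. The stereocentre is gone in the alkene. At the transition state, the reacting atoms form a ring of six atoms.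

A reaction energy is the difference between the separate, relaxed molecules of the two sides; only the level of the energy changes: the geometries are those of B3LYP-D3(BJ)/def2-SVP; all energies are electronic energies in the gas phase. At B3LYP-D3(BJ)/def2-SVP this step's reaction energy is 16.5 kcal/mol; at B3LYP-D3(BJ)/def2-TZVP it is 11.6 kcal/mol: a shift of -4.9 kcal/mol. For this class (220 counted steps), the shift has its median at -5.3 kcal/mol; -6.3 kcal/mol to -4.7 kcal/mol holds eight of ten; this step, one of those counted, lies inside that span. For a further step in this class, take 5.3 kcal/mol off its reaction energy at B3LYP-D3(BJ)/def2-SVP to estimate the one at B3LYP-D3(BJ)/def2-TZVP, with a margin of 1.0 kcal/mol, as far as that span reaches from the median; it is the shift's spread that the margin measures: how near either level comes to the true value is another matter. Applied to this step, the rule turns 16.5 kcal/mol into 11.2 kcal/mol (less 5.3 kcal/mol); at B3LYP-D3(BJ)/def2-TZVP the calculation gives 11.6 kcal/mol, 0.4 kcal/mol away, inside the margin.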